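`C[C:7](C)(C)[C:6]([N:2]([CH2:1][c:4]1ccccc1)[CH2:5]C(=O)N1CCC(n2c(=O)[nH]c3ncccc32)CC1)=[O:3]`

I start with what flanks the moving bond. C6 is a carbonyl carbon. It carries O3 and, through C7, a tertiary butyl group with its methyl groups. N2 sits across from it, bears no hydrogen and holds two methylene arms. C1 leads to a benzene ring at C4. C5 leads to a second amide carbonyl, whose nitrogen belongs to a piperidine ring. That ring carries a fused pair at its far end, a cyclic urea joined to a pyridine. Here is the whole molecule.

`C[C:7](C)(C)[C:6]([N:2]([CH2:1][c:4]1ccccc1)[CH2:5]C(=O)N1CCC(n2c(=O)[nH]c3ncccc32)CC1)=[O:3]`

What happens here is a turn about the bond from carbon to nitrogen of a tertiary amide. I take C6-N2 as the axis, with O3 and C7 on one end and C1 and C5 on the other. Coordinates and energies were obtained with a neural network potential, OrbMol v2. The far amide and the fused rings lie well away from C6, and I leave them aside. The drawing looks the same at both ends of the motion, and it leaves much open. Which arm faces O3, and do the arms swap? Does the axis stretch partway through the turn? Does N2 fold at the top? Do the arms on N2 stay still? How tall is the barrier, and does either form end up lower?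

I take the arms first. The side of O3 is held by C5 at the outset and by C1 at the finish. The torsion O3-C6-N2-C5 runs from about 10° at the outset to 65° at the top and to about -165° at the finish. At the top the torsion angle O3-C6-N2-C1 comes to -67°; it is about 170° at the outset and about -5° at the finish. At the top C5 and C1 straddle the carbonyl plane and lean toward O3.

Next I read the axis and its nitrogen. C6-N2 reads 1.44 Å at the top, against 1.38 Å at the outset and 1.38 Å at the finish. At the outset the angle sum at N2 is 357°, at the top about 340°, at the finish 356°.

Then I check the other bonds at C6. C6-O3 moves from 1.22 Å through 1.21 Å at the top to 1.22 Å. C6-C7 moves from 1.54 Å at the outset to 1.52 Å at the top and to 1.55 Å at the finish.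

I go back to the arms on N2 and follow their own bonds. A turn about N2-C5 comes with the motion. A turn about N2-C1 comes with the motion. The torsion angle C6-N2-C1-C4 is about 165° at the outset, 104° at the top and about 175° at the finish.

Now I turn to the energies. The measure is gas-phase electronic energy, from the starting form. The path crosses a saddle point 12.0 kcal/mol above the start. The path began from one starting conformer. The end minus the start is 0.1 kcal/mol, too little to call one the lower. Only one of the two paths over the top was computed. I add one last note on where these numbers come from. OrbMol v2 approximates ωB97M-V with def2-TZVPD.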